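`CC(=O)[C@@:3]1(C(F)(F)F)[CH2:4][C:9](=O)[O:8]1`

Let us read this molecule together, starting with what sits on the atoms that matter. You are looking at a four-membered ring with one oxygen in it. C3 carries two groups, an acetyl group and a trifluoromethyl group, and it is bonded to the ring oxygen O8 and to the methylene carbon C4. C4 bears only hydrogens besides its two ring neighbours, C3 and C9. C9 is the ring's carbonyl carbon, and O8 links it back to C3. Here is the step as drawn: `CC(=O)[C@@:3]1(C(F)(F)F)[CH2:4][C:9](=O)[O:8]1>>CC(=O)[C:3](C(F)(F)F)=[O:8].O=[C:9]=[CH2:4]`

The step drawn here, read from left to right, is a [2+2] cycloreversion of a beta-lactone to a ketene and a carbonyl compound.

What must change? Take your pencil and draw a line across the ring, through C4-C3 on one side and through O8-C9 on the other. Those two bonds break. C4-C9 rises to a double bond, and C3-O8 rises to a double bond. Now look at the two fragments that your line has made. One holds C3 with its acetyl group, its trifluoromethyl group and O8. The other holds the methylene carbon C4 and C9 with its carbonyl oxygen. Count neighbours as well: C3 has four different neighbours on the left and three on the right, and C9 goes from three neighbours to two.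

So you have some questions to carry along the path. How high is the barrier? Where does the transition state lie? And do C4-C3 and O8-C9 break together, or one after the other?

For the walk you need two conventions. Unless something else is named, an energy here is an electronic energy at B3LYP-D3(BJ)/def2-SVP in the gas phase, and a barrier is counted from the minimum at the reactant end of the path. The charges are IAO charges and the bond orders are of Wiberg's kind, in the IAO basis.

Keep your eye on the two ring bonds that your pencil crossed, and compare their lengths and bond orders. In the calculation, at 50% of the stretch of the path in which the bonds change the electronic energy at B3LYP-D3(BJ)/def2-SVP in the gas phase is 51.4 kcal/mol above the minimum at the reactant end of the path, with C4-C3 at 1.71 Å (bond order 0.69), O8-C9 at 2.36 Å (0.15).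

Where, then, is the transition state? The transition state lies at 53% of the stretch of the path in which the bonds change. Judged by how far the bond changes have come, the transition state is late.

And how high is that point? The calculation finds a barrier in electronic energy above the minimum at the reactant end of the path at B3LYP-D3(BJ)/def2-SVP in the gas phase that comes to 51.7 kcal/mol, and right beside it stands a barrier in electronic energy above the minimum at the reactant end of the path at ωB97M-V/def2-TZVP//B3LYP-D3(BJ)/def2-SVP in the gas phase that comes to 51.6 kcal/mol.

Now to the sequence of the two breaking bonds. Which one has come further at the transition state? At the transition state, O8-C9 is further along than C4-C3. What about the whole path? Along the path C4-C3 lags behind O8-C9. O8-C9 reaches half of its change at 29% of the stretch of the path in which the bonds change, and C4-C3 reaches half of its change at 60% of that stretch. Is there an intermediate stage in between? Along the path the bonds change in one stage.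

Next, look at the same two ring bonds once more, at the close of the stretch, and check what still joins the two fragments that you marked. Along the computed path, at 100% of the stretch of the path in which the bonds change the electronic energy at B3LYP-D3(BJ)/def2-SVP in the gas phase is 37.6 kcal/mol above the minimum at the reactant end of the path, with C4-C3 at 2.51 Å (bond order 0.10), O8-C9 at 2.84 Å (0.02).

The point at 100% of that stretch is not the path's end: its energy stands 4.0 kcal/mol above the minimum at the product end of the path. The calculation gives a reaction energy of 33.6 kcal/mol in electronic energy between the minima at the two ends of the path at B3LYP-D3(BJ)/def2-SVP in the gas phase.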